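`[Au+:2]<-1(<-[P:4](C(C)C)(C(C)C)C(C)C)<-[C:3](C)#[C:5]1c1cccc(-c2[nH]nc(-c3ccccc3)c2)c1[NH2:1]`

Next to the metal Au2 sit the phosphorus atom P4 and the alkyne carbons C3 and C5, held side-on; C3 carries a methyl group, while C5 is joined to an arene that bears the amino nitrogen N1 on the neighbouring ring carbon and, next to N1, a pyrazole with a phenyl group: `[Au+:2]<-1(<-[P:4](C(C)C)(C(C)C)C(C)C)<-[C:3](C)#[C:5]1c1cccc(-c2[nH]nc(-c3ccccc3)c2)c1[NH2:1]>>[Au:2](<-[P:4](C(C)C)(C(C)C)C(C)C)[C:5]1=[C:3]([NH2+:1]c2c1cccc2-c1[nH]nc(-c2ccccc2)c1)C`. The step is the closure of a five-membered ring by a neighbouring heteroatom on a gold-bound alkyne. In the drawing C3-N1 forms, and Au2-C3 breaks. Both energies and geometries were obtained with OrbMol v2, a neural network potential. The ligands on Au2 at the start include triisopropylphosphine. This is a single step of the cycle, from a complex treated as formed. The complex is a singly charged cation, taken without a counterion.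

The forecaster was given the structures, the type of step, the method and a remark on the start, but no number. The forecaster took the cationic metal to hold the alkyne side-on and draw electron density from it, leaving C3 as the electrophilic end, open to attack by the lone pair of N1 while the metal slid towards C5 and settled as a sigma-bonded vinyl gold. It judged the phosphine a strong donor that slightly dampened the activation of the alkyne, yet one that stabilised the linear product geometry and lay too far from the forming bond to cost much in bulk. The aniline nitrogen it rated a moderate nucleophile, its lone pair being partly delocalised into the ring, and the rigid arene forced an awkward approach into a tight endo closure, while the methyl on C3 added slight hindrance but helped that carbon carry positive charge; together these pointed to a moderate barrier. On the product side it weighed a charge localised on a tetrahedral ammonium nitrogen, costly in the gas phase and stripped of conjugation, against the strong carbon-nitrogen and carbon-gold sigma bonds that replaced the alkyne pi bond. The pyrazole seemed of little help, since the ring nitrogen next to its attachment point bore hydrogen and offered the ammonium scant acceptance, and whatever it gave was probably matched in the start, where that hydrogen could touch N1. The forecaster thus looked for a step near thermoneutral, slightly downhill. It pictured the saddle point as fairly late, with the new bond well advanced and the metal already slipped.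

OrbMol v2 imitates ωB97M-V/def2-TZVPD, and a small network taught at that level on similar steps corrected the electronic energies. The electronic energies hold no zero-point energy. The scale is gas-phase electronic energy, from the starting form. The path passes over an activation barrier of 16.3 kcal/mol. The path started from one initial conformer. The guess for the barrier, 15.0 kcal/mol, proved 1.3 kcal/mol too low. The step ends 5.8 kcal/mol below its start. The guess for end minus start, -2.0 kcal/mol, was 3.8 kcal/mol too high. C3-N1 is 2.29 Å at the saddle point and 1.51 Å at the end. For C3-N1 at the saddle point the forecast stood at 1.98 Å, 0.31 Å too short. At the start Au2-C3 is 2.30 Å, at the saddle point 2.74 Å, at the end 3.07 Å. For Au2-C3 in the transition state the forecast came to 2.62 Å, 0.12 Å too short. At the saddle point Au2-C5 comes to 2.11 Å; it is 2.31 Å at the start and 2.07 Å at the end. At the start C5-C3 is 1.22 Å, at the saddle point 1.26 Å, at the end 1.33 Å. The angle Au2-C5-C3 reads 106° at the saddle point, against 74° at the start and 127° at the end. The angle P4-Au2-C5 is 176° at the transition state and 179° at the end.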